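In `[H]/N=[C:4](\[N:6]=[CH:5]/C)[O:2]C>>C[O:2][CH:5](C)[N:6]=[C:4]=N`, C5-O2 forms. In the same step, C4-O2 breaks. What changes in this step is this: a carbon-oxygen bond forms, a carbon-oxygen bond breaks, a carbon-nitrogen single bond becomes a double bond and a carbon-nitrogen double bond becomes a single bond; the class of this step holds steps that start from one molecule, taken from a public data set and computed anew, that share one pattern of such changes with it. The sorting looks at the changing bonds and at which of them share an atom, at nothing beyond in the molecule; the members hold up to 9 non-hydrogen atoms.

The reactant is an open chain with C4 at its centre. As drawn, C4 has three neighbours: the oxygen O2, a terminal nitrogen that bears one hydrogen and is joined to C4 by a double bond, and N6, joined to C4 by a single bond. O2 carries a methyl group and links it to C4. N6 is joined by a double bond to C5, and C5 bears one hydrogen and one methyl group. C4 and C5 are both bonded to N6: O2 starts on one side of that nitrogen and ends on the other. C5-N6 drops to a single bond and C4-N6 rises to a double bond. The reacting atoms O2, C4, N6 and C5 form a ring of four atoms at the saddle point. The product is a carbodiimide: C4 now bears two double bonds, one to N6 and one to the terminal nitrogen, and no oxygen, while C5 bears the methoxy group as a new substituent on a saturated carbon.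

Both barriers count from the minimum at the reactant end of the path, at B3LYP-D3(BJ)/def2-SVP in the gas phase, with geometries and harmonic frequencies of that level; in this class one molecule passes through the saddle point. To the electronic barrier is added the change in zero-point energy, the energy that a molecule's vibrations keep even at absolute zero. This step's barrier: 51.2 kcal/mol in electronic energy, 49.3 kcal/mol with zero-point energy; the correction is -1.9 kcal/mol. Four in five of 66 counted steps of the class show a correction from -2.8 kcal/mol to -1.3 kcal/mol, median -2.2 kcal/mol; this step's correction lies inside that range. For a further step of the class: its electronic barrier less 2.2 kcal/mol, margin 0.9 kcal/mol: enough in at least four of five counted steps. The rule's answer for this step is 49.0 kcal/mol, the calculated barrier 49.3 kcal/mol; they part by 0.3 kcal/mol: inside the margin.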